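On seeing `CC[S:4]CC(C)=O.FC(F)(F)[C:8](=[O:1])[O:2][OH:3]>>CC[S@@:4](CC(C)=O)=[O:3].FC(F)(F)[C:8]([OH:1])=[O:2]`, the forecaster thought that the sulfur lone pair should attack O3, and that H3 would slide over to O1 in the same motion.

The step drawn here, read from left to right, is an oxidation of a sulfide or thiophene at sulfur by a peracid. The barrier is computed for the neutral sulfide and the neutral peracid in the gas phase, so it gives no rate, and this step alone does not show how a sulfide compares with its sulfoxide.

Which atoms belong to which molecule? Partner A is `CC[S:4]CC(C)=O`, which bears S4, and partner B is `[O:1]=[C:8]([O:2][OH:3])C(F)(F)F`, which bears O1, O2, O3, H3 and C8. In partner A, S4 carries an ethyl group on one side. On its other side a methylene leads to a ketone. In partner B, C8 bears the trifluoromethyl group, a double bond to O1 and a single bond to O2, and the peroxide chain runs from O2 through O3 to H3. Neither molecule holds a ring, and neither bears a formal charge.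

What must change in the drawing? Two bonds form and two break: S4-O3 and H3-O1 form, while O3-H3 and O3-O2 break. O3 thus moves over to the sulfur, and H3 moves from O3 to O1. On the other side of the molecule, C8-O1 drops to a single bond and O2-C8 rises to a double bond. Both products are neutral.

How high should the barrier be? The forecaster reasoned that the trifluoromethyl group would stabilize the negative charge developing on O2 and O1 as the peroxide bond stretched. It expected this peracid to be a much better oxidant than an ordinary one. On the sulfur side, the ethyl group should donate mildly. The ketone one carbon away should pull density from the sulfur and make it a somewhat weaker nucleophile. The forecaster concluded that these effects would partly offset each other, with the activated peracid counting for the greater part. The forecaster guessed a single figure for the barrier from that balance.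

Where along the path should the saddle point stand? The forecaster reasoned that the reaction would be strongly exothermic, with a strong sulfur-oxygen bond and a stable acid forming. It concluded that the transition state should come early. The peroxide bond should then be only moderately stretched, and the new sulfur-oxygen distance should still be long. The hydrogen was expected to stay mostly on O3, with only a developing contact to O1. The forecaster guessed a distance for each of these two contacts.

Now to the energy of the step. Unless something else is named, an energy here is an electronic energy at ωB97M-V/def2-TZVP on geometries from B3LYP-D3(BJ)/def2-SVP in the gas phase and a barrier is counted from the separated molecules. For the climb to the saddle point, one set of structures, the saddle point and the minima on both sides as optimised at B3LYP-D3(BJ)/def2-SVP, gives a barrier in electronic energy above the separated molecules in the gas phase of 9.4 kcal/mol at M06-2X/6-31G(d), 7.3 kcal/mol at ωB97X-D/def2-SVP and 8.5 kcal/mol at ωB97M-V/def2-TZVP. The blind forecast of 12.0 kcal/mol for the barrier in electronic energy above the separated molecules at ωB97M-V/def2-TZVP//B3LYP-D3(BJ)/def2-SVP in the gas phase was 3.5 kcal/mol too high. Over the whole step the calculation gives a -47.2 kcal/mol reaction energy at ωB97M-V/def2-TZVP//B3LYP-D3(BJ)/def2-SVP in the gas phase, in electronic energy, between the separate, relaxed molecules of the two sides.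

How is the cost at the saddle point shared between the two molecules? The electronic distortion energy of partner A at B3LYP-D3(BJ)/def2-SVP in the gas phase, 1.9 kcal/mol, is smaller than that of partner B, 14.9 kcal/mol. The two partners meet there with an electronic interaction energy of -18.7 kcal/mol between the two distorted partners at the transition state at B3LYP-D3(BJ)/def2-SVP in the gas phase.

What of the frontier orbitals? Partner A has the HOMO of partner A at -6.2 eV at B3LYP-D3(BJ)/def2-SVP, and partner B has the LUMO of partner B at -1.7 eV at B3LYP-D3(BJ)/def2-SVP. The gap from the HOMO of partner A to the LUMO of partner B at B3LYP-D3(BJ)/def2-SVP, 4.5 eV, is smaller than the gap from the HOMO of partner B to the LUMO of partner A at B3LYP-D3(BJ)/def2-SVP, 7.9 eV.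

What do the distances look like at the saddle point? The new bond to sulfur ends up with an S4-O3 distance of 1.53 Å at the product end of the path, and the optimised saddle point has an S4-O3 distance of 2.33 Å at the transition state. The forecast of 2.05 Å for S4-O3 was 0.28 Å too short.

The contact of H3 with O1 comes next. The path ends with an H3-O1 distance of 1.02 Å at the product end of the path, and the saddle point has an H3-O1 distance of 1.85 Å at the transition state. The forecast of 1.75 Å for H3-O1 was 0.10 Å too short, which counts as a hit.

And the two bonds that break? They start from an O3-H3 distance of 1.00 Å at the reactant end of the path and an O3-O2 distance of 1.43 Å. The saddle point holds them at an O3-H3 distance of 0.99 Å at the transition state and an O3-O2 distance of 1.71 Å.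

What motion carries the molecules across? The saddle point has a single imaginary frequency of 267i cm-1. Of the stretching of the four forming and breaking bonds in the imaginary mode, S4-O3 makes up 52%. Of the stretching of the four forming and breaking bonds in the imaginary mode, O3-O2 makes up 46%.

What is the course of the path as a whole? The path runs in two stages through a single transition state, with no minimum between them. Along the path O3-H3 lags behind O3-O2, and along the path H3-O1 and O3-H3 change together.

The last question is where the saddle point stands between the two ends. The bond orders are of Wiberg's kind, in the IAO basis and the charges are IAO charges, at B3LYP-D3(BJ)/def2-SVP. The forming bonds show an S4-O3 bond order of 0.33 at the transition state and an H3-O1 bond order of 0.08. The breaking bonds show an O3-H3 bond order of 0.77 and an O3-O2 bond order of 0.62. The two bonds at C8 show an O2-C8 bond order of 1.27 and a C8-O1 bond order of 1.69. S4-O3 stands at 25% of its change in bond order, and O3-O2 stands at 36% of its change in bond order. H3-O1 stands at 12% of its change in bond order, and O3-H3 stands at -7% of its change in bond order. The four forming and breaking bonds have made 16% of their change in bond order on average. The blind forecast that the transition state would be early holds: the transition state is early.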